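I read the groups off the drawing: `Fc1ccc([N:1]=[N+:6]=[N-:3])cc1.CC(C)[C:2]#[C:8]C>>CC(C)[c:2]1[n:1](-c2ccc(F)cc2)[n:6][n:3][c:8]1C`. N1 is the azide nitrogen that carries the para-fluorophenyl ring. N6 is the middle nitrogen, with the formal positive charge, and N3 is the terminal one, with the formal negative charge. On the alkyne, C2 carries an isopropyl group and C8 carries a methyl group. I commit to the connections: N1-C2 forms and N3-C8 forms. That closes a five-membered ring of N1, N6, N3, C8 and C2, and the fluorophenyl ring stays on N1.

As drawn, from left to right, this step is a 1,3-dipolar cycloaddition of an azide to an alkyne.

What height should I look for? The forecaster reasoned that this alkyne would be unactivated. The forecaster judged the fluorophenyl group too mild to change the azide much. It guessed an extra penalty from the aryl group next to the isopropyl group. For the far end of the step, the forecaster reasoned that two new sigma bonds would replace two pi bonds. It expected the aromatic product ring to add to the release of energy.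

Now I need a convention, and I fix it once: unless something else is named, an energy here is an electronic energy at ωB97M-V/def2-TZVP on geometries from B3LYP-D3(BJ)/def2-SVP in the gas phase and a barrier is counted from the separated molecules. On that footing, the calculation finds a barrier that comes to 20.4 kcal/mol above the separated molecules, in electronic energy at ωB97M-V/def2-TZVP//B3LYP-D3(BJ)/def2-SVP in the gas phase. The blind forecast of 26.0 kcal/mol for the barrier in electronic energy above the separated molecules at ωB97M-V/def2-TZVP//B3LYP-D3(BJ)/def2-SVP in the gas phase proved 5.6 kcal/mol too high.

That is one number for this saddle point, and I go on through the kinds of energy, one at a time. Zero-point energy is my next stop, and there I get a barrier that comes to 21.1 kcal/mol above the separated molecules, in electronic energy with zero-point energy at ωB97M-V/def2-TZVP//B3LYP-D3(BJ)/def2-SVP in the gas phase. Enthalpy comes next, with a barrier that comes to 20.7 kcal/mol above the separated molecules, in enthalpy at ωB97M-V/def2-TZVP//B3LYP-D3(BJ)/def2-SVP in the gas phase. Free energy is the next kind, and I write down a barrier that comes to 34.2 kcal/mol above the separated molecules, in free energy (harmonic, 1 atm) at ωB97M-V/def2-TZVP//B3LYP-D3(BJ)/def2-SVP in the gas phase. The low modes are the next thing to treat, and their treatment gives a barrier that comes to 35.0 kcal/mol above the separated molecules, in free energy (low modes after Grimme, 1 atm) at ωB97M-V/def2-TZVP//B3LYP-D3(BJ)/def2-SVP in the gas phase.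

One choice remains. The standard state of a free energy for a dissolved species is the reference concentration it is counted at, a fixed number of moles per litre. With that reference, the harmonic treatment gives a barrier that comes to 32.3 kcal/mol above the separated molecules, in free energy (harmonic, 1 M) at ωB97M-V/def2-TZVP//B3LYP-D3(BJ)/def2-SVP in the gas phase. The low-mode treatment gives a barrier that comes to 33.1 kcal/mol above the separated molecules, in free energy (low modes after Grimme, 1 M) at ωB97M-V/def2-TZVP//B3LYP-D3(BJ)/def2-SVP in the gas phase.

Now I follow the step to its end. The path closes with a reaction energy of -63.2 kcal/mol between the minima at the two ends of the path, in electronic energy at ωB97M-V/def2-TZVP//B3LYP-D3(BJ)/def2-SVP in the gas phase. The geometry level gives a reaction energy of -60.1 kcal/mol between the minima at the two ends of the path, in electronic energy at B3LYP-D3(BJ)/def2-SVP in the gas phase. The separate molecules give a reaction energy of -69.7 kcal/mol between the separate, relaxed molecules of the two sides, in electronic energy at ωB97M-V/def2-TZVP//B3LYP-D3(BJ)/def2-SVP in the gas phase. The blind forecast of -65.0 kcal/mol for the reaction energy in electronic energy between the separate, relaxed molecules of the two sides at ωB97M-V/def2-TZVP//B3LYP-D3(BJ)/def2-SVP in the gas phase proved 4.7 kcal/mol too high.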